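Draw the methyl case out and the groups are easy to place: `C/[N+:9]([CH2-:1])=[CH:3]\C.C/[CH:8]=[CH:6]/CO>>C[N:9]1[CH2:1][C@@H:8](C)[C@H:6](CO)[C@H:3]1C`. The dipole `C/[N+:9]([CH2-:1])=[CH:3]\C` has N9 in the middle with a methyl group of its own, a bare methylene end at C1, and at C3 one hydrogen and one methyl group. The alkene `C/[CH:8]=[CH:6]/CO` has a methyl group on C8 and a hydroxymethyl group on C6. C3-C6 and C1-C8 form in the same step and a five-membered ring closes, carrying N9. C3-N9 drops to a single bond, and C6-C8 drops to a single bond.

The second dipole, `C=C/[CH:3]=[N+:9](\C)[CH2-:1]`, swaps one thing: C3 carries a vinyl group where the first has methyl. The alkene is the same in both. The group that changes stands right on an atom that gains a bond.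

From these structures, a vinyl group on C3 should conjugate with the dipole and spread its charge further. The forecaster reasoned that this would stabilize the free vinyl dipole appreciably. It reasoned that C3 would have to give up that conjugation largely at the transition state. It reasoned that paying back this stabilization would outweigh any gain from a raised filled orbital. The forecaster expected the methyl member to have the lower barrier and guessed a size for the gap.

The level is ωB97M-V/def2-TZVP//B3LYP-D3(BJ)/def2-SVP in the gas phase, the energies are given in electronic energy and a barrier is counted from the separated molecules, unless something else is named. On the order of the two members, the blind forecast that the methyl member would have the lower barrier holds: the barrier in electronic energy above the separated molecules at ωB97M-V/def2-TZVP//B3LYP-D3(BJ)/def2-SVP in the gas phase for the vinyl member, 0.5 kcal/mol, is higher than that for the methyl member, -2.6 kcal/mol. The blind forecast of 2.0 kcal/mol for the gap by which the methyl member would lie below the other, both barriers taken in electronic energy above the separated molecules at ωB97M-V/def2-TZVP//B3LYP-D3(BJ)/def2-SVP in the gas phase, came out 1.1 kcal/mol too small, which counts as a hit. With vinyl on C3 in place of methyl, the barrier in electronic energy above the separated molecules at ωB97M-V/def2-TZVP//B3LYP-D3(BJ)/def2-SVP in the gas phase of the vinyl member lies 3.1 kcal/mol above that of the methyl member.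

The vinyl group sits on C3, and the bond to look at next is C3-C6, the one that closes at that atom. Bond orders are Wiberg bond orders in the IAO basis, at B3LYP-D3(BJ)/def2-SVP. In the optimised structures, C3-C6 at the transition state of the methyl member, 2.56 Å, is longer than that bond at the transition state of the vinyl member, 2.51 Å. By bond order, the share of its change in bond order that C3-C6 has made at the transition state of the vinyl member, 22%, is larger than that at the transition state of the methyl member, 16%.

At the other end of the dipole, C1 meets C8, which carries the alkene's methyl group. C1-C8 at the transition state of the vinyl member, 2.34 Å, is shorter than that bond at the transition state of the methyl member, 2.55 Å. In bond order, the share of its change in bond order that C1-C8 has made at the transition state of the methyl member, 18%, is smaller than that at the transition state of the vinyl member, 30%.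

Within the methyl member, C3-C6 at the transition state of the methyl member, 2.56 Å, and C1-C8, 2.55 Å, are about the same, and at the transition state of the methyl member, C1-C8 and C3-C6 are about equally far along. Within the vinyl member, C3-C6 at the transition state of the vinyl member, 2.51 Å, is longer than C1-C8, 2.34 Å. The transition state is early in both members.

For the whole step, the reaction energy in electronic energy between the separate, relaxed molecules of the two sides at ωB97M-V/def2-TZVP//B3LYP-D3(BJ)/def2-SVP in the gas phase for the vinyl member, -70.6 kcal/mol, is higher than that for the methyl member, -78.1 kcal/mol.

How does the C1-C8 distance at the transition state go with the barrier in this pair?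

In this pair the lower barrier in electronic energy above the separated molecules at ωB97M-V/def2-TZVP//B3LYP-D3(BJ)/def2-SVP in the gas phase goes with the longer C1-C8 distance at the transition state.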